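`C/[CH:7]=[CH:8]/[CH:1]=[CH2:6].O=C(C(F)(F)F)[CH:2]=[CH2:4]`

As drawn, the two reactions share one partner, `[CH2:4]=[CH:2]C(=O)C(F)(F)F`, whose carbon-carbon double bond runs from C2, which bears the trifluoroacetyl group, to the methylene end C4. The other partner is a diene with the chain C7, C8, C1, C6, ending in the methylene carbon C6. In `[CH2:6]=[CH:1]/[CH:8]=[CH:7]/C` C7 bears a methyl group, and in `[CH2:6]=[CH:1]/[CH:8]=[CH:7]/[N+](=O)[O-]` it bears a nitro group. Nothing else differs. The varied group sits directly on a reacting atom: C7 gains a bond, as C7-C2 forms. C6-C4 forms at the other end of the diene and closes a ring of six carbons. C4-C2, C8-C7 and C6-C1 each drop to a single bond, and C1-C8 rises to a double bond.

What does exchanging methyl for nitro on C7 do to the barrier? Does the new bond at C7 stand at the same stage in the two transition states? Does the bond at the other end of the diene register the exchange at all? How evenly do the two new bonds change, and where does the step end?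

The barrier comes before the structures. Unless something else is named, an energy here is an electronic energy at ωB97M-V/def2-TZVP on geometries from B3LYP-D3(BJ)/def2-SVP in the gas phase, and a barrier is counted from the separated molecules. In the calculation, from the methyl member to the nitro member the barrier in electronic energy above the separated molecules at ωB97M-V/def2-TZVP//B3LYP-D3(BJ)/def2-SVP in the gas phase goes up by 3.1 kcal/mol, from 13.4 kcal/mol to 16.5 kcal/mol.

Now the transition states. The methyl member passes through an exo transition state with a ring of six reacting atoms and the trifluoroacetyl carbonyl s-cis to the C4-C2 double bond; the nitro member has an exo one with a ring of six and that carbonyl again s-cis. By bond order is meant the Wiberg bond order in the IAO basis, at B3LYP-D3(BJ)/def2-SVP. The bond to ask about now is C7-C2, the one formed at the carbon that bears the varied group. Here, the share of its change in bond order that C7-C2 has made at the transition state of the methyl member, 16%, is smaller than that at the transition state of the nitro member, 22%.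

Which of the two new bonds has come further in each member? C6-C4 is further along than C7-C2 at the transition state of the methyl member, and at the transition state of the nitro member, C7-C2 is less advanced than C6-C4.

What of C6-C4 itself, and of the two forming bonds taken as a pair? The two members are about the same in the mean share of their change in bond order that the two forming bonds have made and the share of its change in bond order that C6-C4 has made, all at the transition state.

How evenly do the bonds change? The synchronicity at the transition state of the methyl member, 0.49, is smaller than that at the transition state of the nitro member, 0.66.

Where on the path do these structures stand? The transition state is early in both members.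

Both products carry the varied group on C7, now a ring carbon joined to C2, which holds the trifluoroacetyl group. For the energy of the whole step, the reaction energy in electronic energy between the separate, relaxed molecules of the two sides at ωB97M-V/def2-TZVP//B3LYP-D3(BJ)/def2-SVP in the gas phase for the nitro member, -47.5 kcal/mol, is lower than that for the methyl member, -46.0 kcal/mol.

Beside the first pair of barriers stands another, from the method that supplied the geometries: the barrier in electronic energy above the separated molecules at B3LYP-D3(BJ)/def2-SVP in the gas phase for the nitro member, 8.4 kcal/mol, is higher than that for the methyl member, 4.7 kcal/mol.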